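`CC[C:1](C)=[N+:4]=[N-:6].C[Se][CH:2]=[CH2:5]`

How far along its path does the saddle point of this step lie, and where does that place the step among others of its class?

The bonds change in a ring of five reacting atoms at the saddle point, C1, N4, N6, C2 and C5, and the reaction as drawn is `CC[C:1](C)=[N+:4]=[N-:6].C[Se][CH:2]=[CH2:5]>>CC[C@@:1]1(C)[N:4]=[N:6][C@H:2]([Se]C)[CH2:5]1`. As drawn, from left to right, this step is a 1,3-dipolar cycloaddition of a diazo compound to an alkene.

The diazo compound `CC[C:1](C)=[N+:4]=[N-:6]` brings three of these atoms. C1 is the diazo carbon: it carries a methyl group and an ethyl group, bears no hydrogen, and is doubly bound to N4. N4 is the central nitrogen, with the formal positive charge, and N6 is the outer nitrogen, with the formal negative charge. The alkene `[CH2:5]=[CH:2][Se]C` brings the other two atoms. C2 carries one hydrogen and a selenium atom, and that selenium carries a methyl group. C5 is the methylene end, with two hydrogens and no other group. C2 and C5 are joined by the carbon-carbon double bond.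

Two bonds form. C1-C5 joins the diazo carbon to the methylene end of the alkene, and N6-C2 joins the outer nitrogen to the carbon that bears selenium. C1 and N6 are the ends of the diazo unit, C2 and C5 the ends of the alkene, so a ring closes. C1-N4 drops to a single bond, and C5-C2 drops to a single bond. N4 and N6 are drawn doubly bound on both sides of the arrow, and the product is drawn with no formal charges.

In the product `CC[C@:1]1(C)[CH2:5][C@@H:2]([Se]C)[N:6]=[N:4]1`, C1 bears the methyl group, the ethyl group, N4 and C5. C2 bears the hydrogen, the selenium atom with its methyl group, N6 and C5. C5 is a methylene group between C1 and C2. The bonds to the methyl, ethyl and selenium groups stay as drawn throughout, and C1 and C2 are both drawn with a defined configuration in the product.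

Counted from the complex of the two partners, the energies are electronic, at B3LYP-D3(BJ)/def2-SVP in the gas phase; how far a bond has come is measured by the share made of its change in Wiberg bond order from end to end of the path. This step's barrier is 13.5 kcal/mol and its reaction energy -31.3 kcal/mol. At the saddle point C1-C5 measures 2.20 Å (bond order 0.36) and N6-C2 measures 2.37 Å (bond order 0.27). 32%: so far, on the mean, the two forming bonds have come at the saddle point; over 657 steps of the class, computed alike, the median is 34%, and the middle eight tenths run from 27% to 39%: this step lies inside that span. These steps split at their median reaction energy, -23.3 kcal/mol: the more downhill half has its saddle points at a median of 32%, the other half at 37%: in this class the bonds have come less far at the saddle points of the more downhill steps; this step is of the more downhill half. Three classes computed alike, in the order of their median reaction energies, each with that median and with the median of how far the bonds have come at its saddle points: 166 steps of the kind a 1,3-dipolar cycloaddition of a nitrile ylide to an alkene: -61.9 kcal/mol, 23%; this step's own class, 657 steps: -23.3 kcal/mol, 34%; 74 steps of the kind a loss of dinitrogen from a 2,5-disubstituted tetrazole to a nitrile imine: +20.4 kcal/mol, 68%. Within 7 points of the median of this step's class: there lie eight of ten or more of its steps, and so much a next step of the class has to allow for; less far the more downhill that next step is. For steps of this kind the more reliable ωB97M-V/def2-TZVP puts the reaction energy about 8 kcal/mol lower than B3LYP-D3(BJ)/def2-SVP does, which would make it about -39 kcal/mol for this step. At ωB97M-V/def2-TZVP the median reaction energy for this step's class would be about -31 kcal/mol in place of -23.3 kcal/mol. At ωB97M-V/def2-TZVP the median reaction energy for the 1,3-dipolar cycloaddition of a nitrile ylide to an alkene would be about -70 kcal/mol in place of -61.9 kcal/mol.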